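Bonds to make and break in `N[C:7](=O)/[C:1]([OH:5])=[CH:9]/O>>[H]/[O+:5]=[C-:1]\[CH:9](O)[C:7](N)=O`: C7-C9 has to form and C7-C1 has to break. What changes in this step is this: a carbon-carbon bond forms, a carbon-carbon bond breaks, a carbon-oxygen single bond becomes a double bond and a carbon-carbon double bond becomes a single bond; the class of this step holds steps that start from one molecule, taken from a public data set and computed anew, that share one pattern of such changes with it. In the steps of one class the same bonds change and the same ones share an atom; the members have at most 10 non-hydrogen atoms.

The reactant is a chain of three carbons: C7 is joined to C1 by a single bond, and C1 is joined to C9 by a double bond. The molecule is an enediol with an amide on one of its double-bond carbons. C7 is the carbon of that primary amide group, with its carbonyl oxygen and its amino group. C1 bears C7 and the hydroxyl oxygen O5, and it has no hydrogen. C9 bears one hydrogen and a second hydroxyl group. The group that moves is the amide, from C1 to its neighbour C9. At the saddle point three of the four labelled atoms form a ring, and the other labelled atom lies outside it. In the product C1-O5 rises to a double bond and C1-C9 drops to a single bond. C9 now bears C7, C1, its hydroxyl group and its hydrogen. C1 bears O5 and C9 alone and carries a formal negative charge, while O5 bears a hydrogen and a formal positive charge.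

Barriers from the minimum at the reactant end of the path, in electronic energy, in the gas phase, on geometries optimised at B3LYP-D3(BJ)/def2-SVP. -0.4 kcal/mol: by so much this step's barrier moves from B3LYP/def2-SVP, 69.4 kcal/mol, to B3LYP-D3(BJ)/def2-SVP, 69.0 kcal/mol. The class's own record, 73 steps computed alike: a median move of -0.4 kcal/mol, eight of ten from -0.9 kcal/mol to +0.3 kcal/mol: this step lies inside that span. The class's median move is small, -0.4 kcal/mol, so it is the allowance that counts; for a next step of this class computed alike, add the class's median to its barrier at B3LYP/def2-SVP and allow 0.7 kcal/mol either way for the barrier at B3LYP-D3(BJ)/def2-SVP: eight of ten or more of the counted steps lay inside. With nothing added this step's barriers at B3LYP/def2-SVP and at B3LYP-D3(BJ)/def2-SVP lie 0.4 kcal/mol apart; adding the median gives 69.0 kcal/mol and leaves 0.0 kcal/mol: within the allowance. This step is itself among the 73 steps counted.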